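`C[N:1](C)CC1CC1.C[CH2:4][Cl:7]`

Look first at what is drawn. N1 carries two methyl groups and a cyclopropylmethyl group, and C4 carries a methyl group and the chlorine Cl7. Here is the reaction as drawn: `C[N:1](C)CC1CC1.C[CH2:4][Cl:7]>>C[N+:1](C)(CC1CC1)[CH2:4]C.[Cl-:7]`. The step drawn here, read from left to right, is a Menshutkin reaction (an amine with an alkyl halide). What has to change? N1-C4 forms and C4-Cl7 breaks. Chlorine leaves as chloride, and N1 ends with a formal positive charge.

What would you say from the structures alone? The forecaster reasoned that both bonds would change through one saddle with no intermediate, and it concluded that the path would have a single stage. The forecaster expected the cyclopropylmethyl group on N1 and the methyl group on C4 to slow the attack. It judged that chloride would be a moderate leaving group. The forecaster inferred a figure for the barrier from these points. It argued that N1 would have to build up bonding to C4 before chloride could be pushed out. The forecaster concluded that N1-C4 would change before C4-Cl7. It pictured a late transition state as well.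

Now let us walk the path from the reactant end. Barriers are counted from the complex of the two partners; unless something else is named they are given in electronic energy, in a conductor-like polarizable continuum model of acetonitrile, at B3LYP-D3(BJ)/ma-def2-SVP (with p functions on hydrogen); the geometries were optimised in that medium too. The bond orders are of Wiberg's kind, in the IAO basis and the charges are IAO charges.

How many stages does the path have? The blind forecast that the path would run in one stage holds: the path has a single stage.

Keep your eye on N1, C4 and Cl7. At 24% of the stretch of the path in which the bonds change the electronic energy at B3LYP-D3(BJ)/ma-def2-SVP (with p functions on hydrogen) in a conductor-like polarizable continuum model of acetonitrile is 8.3 kcal/mol above the complex of the two partners, with N1-C4 at 2.47 Å (bond order 0.15), C4-Cl7 at 2.16 Å (0.66).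

Where does the transition state lie? The transition state comes at 37% of the stretch of the path in which the bonds change. The blind forecast that the transition state would be late does not hold: judged by how far the bond changes have come at the transition state, 38% on average (under 40% early, over 60% late), the transition state is early; the per cent of the stretch says where it lies on the way, which is another measure.

How high is the barrier? The calculation gives a barrier of 16.3 kcal/mol in electronic energy above the complex of the two partners at ωB97M-V/def2-TZVP//B3LYP-D3(BJ)/ma-def2-SVP (with p functions on hydrogen) in a conductor-like polarizable continuum model of acetonitrile. The path's own barrier is a barrier of 9.7 kcal/mol in electronic energy above the complex of the two partners at B3LYP-D3(BJ)/ma-def2-SVP (with p functions on hydrogen) in a conductor-like polarizable continuum model of acetonitrile. The blind forecast of 23.0 kcal/mol for the barrier in electronic energy above the complex of the two partners at B3LYP-D3(BJ)/ma-def2-SVP (with p functions on hydrogen) in a conductor-like polarizable continuum model of acetonitrile came out 13.3 kcal/mol too high.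

Do the two bonds change together or one after the other? N1-C4 reaches half of its change at 55% of the stretch of the path in which the bonds change, and C4-Cl7 reaches half of its change at 40% of that stretch. The blind forecast that N1-C4 would change before C4-Cl7 along the path has the numbers leaning against it: they put C4-Cl7 ahead, though not by enough on every measure for a firm call.

Now look at N1-C4 and C4-Cl7 once more. At 76% of the stretch of the path in which the bonds change the electronic energy at B3LYP-D3(BJ)/ma-def2-SVP (with p functions on hydrogen) in a conductor-like polarizable continuum model of acetonitrile is 2.1 kcal/mol below the complex of the two partners, with N1-C4 at 1.91 Å (bond order 0.68), C4-Cl7 at 2.68 Å (0.11). At 76% of that stretch the path is not yet at its end: the energy there lies 26.9 kcal/mol above the minimum at the product end of the path. The step comes with a reaction energy of -29.0 kcal/mol in electronic energy between the minima at the two ends of the path at B3LYP-D3(BJ)/ma-def2-SVP (with p functions on hydrogen) in a conductor-like polarizable continuum model of acetonitrile.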